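`CC(=O)c1ccc([C@H:7]2[CH2:6][C:9](=O)[O:1]2)cc1`

Two bonds have to break, C6-C9 and C7-O1, and two others, C6-C7 and O1-C9, have to be made up to double bonds, in `CC(=O)c1ccc([C@H:7]2[CH2:6][C:9](=O)[O:1]2)cc1>>CC(=O)c1ccc([CH:7]=[CH2:6])cc1.O=[C:9]=[O:1]`. As drawn, from left to right, this step is a loss of carbon dioxide from a beta-lactone ([2+2] cycloreversion to an alkene).

The reactant, `CC(=O)c1ccc([C@H:7]2[CH2:6][C:9](=O)[O:1]2)cc1`, holds a four-membered ring that runs from C7 to C6, on to C9, on to O1 and back to C7. Each of the bonds named above is a side of that ring, so the whole change is confined to its perimeter as drawn. C7 is a ring carbon with four different neighbours: one hydrogen, O1, C6 and a benzene ring. It is the one stereocentre in the molecule. C6 is a methylene carbon, with two hydrogens, lying between C7 and C9. C9 is the carbonyl carbon of the lactone: it carries a doubly bonded oxygen outside the ring, which bears no label, and single bonds to O1 and C6. O1 is the ring oxygen, singly bonded to C7 and C9. The benzene ring is joined to C7 at one carbon and carries an acetyl group at the position para to it; that ketone stands apart from the four reacting atoms, and none of its bonds is among those that change.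

New in `CC(=O)c1ccc([CH:7]=[CH2:6])cc1` is the C6-C7 double bond, a vinyl group on the benzene ring, with C7 bearing the ring and one hydrogen and C6 bearing two hydrogens. New in `O=[C:9]=[O:1]` is the O1-C9 double bond, with C9 now bearing only its two oxygens.

On geometries from B3LYP-D3(BJ)/def2-SVP throughout: electronic energies in the gas phase, with barriers from the reactant at its lowest located minimum. -0.6 kcal/mol: by so much this step's barrier moves from M06-2X/def2-TZVP, 40.9 kcal/mol, to ωB97M-V/def2-TZVP, 40.3 kcal/mol. The 167 steps of its class computed alike show -0.6 kcal/mol in the median for that change, eight of ten between -1.2 kcal/mol and 0.0 kcal/mol: this step lies inside that span. What to allow for on a next step of this class computed alike: 0.6 kcal/mol around the barrier at M06-2X/def2-TZVP with the class's median added, as in eight of ten or more of these steps. For this step too the sum came within the allowance: 40.3 kcal/mol, 0.0 kcal/mol from its barrier at ωB97M-V/def2-TZVP; without the median added the miss is 0.6 kcal/mol; this step is one of the 167 steps counted.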